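`[CH2:5]=[N+:6]=[N-:4].C[C:8]([N+](=O)[O-])=[CH2:3]>>C[C:8]1([N+](=O)[O-])[CH2:5][N:6]=[N:4][CH2:3]1`

`[CH2:5]=[N+:6]=[N-:4].CC(=O)N[C:8](C)=[CH2:3]>>CC(=O)N[C:8]1(C)[CH2:5][N:6]=[N:4][CH2:3]1`

The pair shown is made of two reactions of a single class: from left to right as drawn, a 1,3-dipolar cycloaddition of a diazo compound to an alkene each time.

The nitro member and the acetamido member differ in one group, the one on C8: a nitro group in the nitro member, bonded to C8 through its nitrogen, and an acetamido group in the acetamido member, bonded to C8 through its amide nitrogen. In both members the left-hand side holds two separate molecules: the diazo compound, with the chain C5, N6, N4, and an alkene whose double bond joins C8 to the methylene carbon C3. The right-hand side holds one molecule, a five-membered ring of C8, C5, N6, N4 and C3. C5-C8 forms and N4-C3 forms. Each end of the diazo chain is then bound to one alkene carbon. C5-N6 drops to a single bond, and C8-C3 drops to a single bond. The formal charges on N6 and N4 are gone. The changed group sits directly on C8, an atom whose bonds change, on both sides of each reaction: on the left-hand side C8 is an alkene carbon, and on the right-hand side it is a ring carbon bonded to C5 and C3. The ring nitrogens N6 and N4 are not neighbours of C8.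

The structures of reactants and products were optimised once, at B3LYP-D3(BJ)/def2-SVP, and both levels use them; lower means further towards the negative; at 1.0 kcal/mol or less apart, two reaction energies are too close to call; a reaction energy is, for both members, the difference between the separate, relaxed molecules of the two sides, left-hand side subtracted from right-hand side; what is compared throughout is the electronic reaction energy in the gas phase.

At M06-2X/def2-TZVP the reaction energy of the nitro member is -34.8 kcal/mol and that of the acetamido member -32.0 kcal/mol, so that the nitro member lies 2.8 kcal/mol lower.

The reaction energies at ωB97M-V/def2-TZVP are -38.3 kcal/mol (the nitro member) and -36.1 kcal/mol (the acetamido member), so that the nitro member lies 2.2 kcal/mol lower.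

Subtracting the nitro member's reaction energy from the acetamido member's gives the energy of a formal exchange: the acetamido member's reaction forwards, the nitro member's backwards.

The step from M06-2X/def2-TZVP to ωB97M-V/def2-TZVP changes the reaction energy of the nitro member by -3.5 kcal/mol and that of the acetamido member by -4.1 kcal/mol; that takes the difference from +2.8 kcal/mol to +2.2 kcal/mol: a change of 0.6 kcal/mol.

In this class, where 132 pairs of 150 reactions are counted, one reaction energy shifts by 3.7 kcal/mol and a pair's difference by 0.2 kcal/mol (median sizes); in eight pairs out of ten the difference changes by 0.4 kcal/mol at most; 85 pairs can be ranked at M06-2X/def2-TZVP, and at ωB97M-V/def2-TZVP the ranking is unchanged in 80, reversed in none and lost, as too close, in 5; this pair was itself counted.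

For one more pair from the class, take the difference at ωB97M-V/def2-TZVP to be its value at M06-2X/def2-TZVP: within 0.4 kcal/mol of that value eight times out of ten; the lower member stays the lower in 80 of 85 pairs that can be ranked; for a single reaction energy the median shift is 3.7 kcal/mol, two times the difference's 0.2 kcal/mol or more; what is measured is the change of level, not the error of either level.

This pair: a change of 0.6 kcal/mol in the difference, outside the 0.4 kcal/mol that covers eight pairs in ten; the nitro member stays the lower member, at M06-2X/def2-TZVP and at ωB97M-V/def2-TZVP.

How often such an estimate holds was counted on some computed cases of the class; for further cases it may hold less often.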